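What stays the same comes first. Both reactants carry a four-membered ring with an acetyl group on the ring nitrogen, and the ring holds one carbon-carbon double bond. I write the two reactions out, the ethyl member `CC[C:6]1=[CH:1][CH2:2][N:5]1C(C)=O>>CC/[C:6]([CH:1]=[CH2:2])=[N:5]\C(C)=O` and the cyanomethyl member `CC(=O)[N:5]1[CH2:2][CH:1]=[C:6]1CC#N>>CC(=O)/[N:5]=[C:6](\CC#N)[CH:1]=[CH2:2]`. The labels match across the pair. N5 is the ring nitrogen. C2 is the ring methylene. C1 and C6 are the two alkene carbons, and C1 is the one with a hydrogen.

In both reactions N5-C2 breaks and the ring opens. Then I walk around the ring. C1-C2 rises to a double bond. N5-C6 rises to a double bond. C6-C1 drops to a single bond.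

Now the difference. It is one group, on C6: ethyl in one reaction, cyanomethyl in the other. I place it exactly. C6 is no end of the breaking bond. It is bonded directly to N5, and N5 is such an end. So the change stands next to an atom that loses a bond. The cyano group hangs on the carbon attached to C6.

That leaves three questions. What happens to the barrier? What charge do N5 and C2 carry at each transition state? Where does each step end? I take them in turn.

Energies now. Unless the sentence names something else, read every energy as electronic energy at ωB97M-V/def2-TZVP on geometries from B3LYP-D3(BJ)/def2-SVP in the gas phase and every barrier as measured from the minimum at the reactant end of the path. Across the pair, going from the ethyl member to the cyanomethyl member lowers the barrier in electronic energy above the minimum at the reactant end of the path at ωB97M-V/def2-TZVP//B3LYP-D3(BJ)/def2-SVP in the gas phase by 1.1 kcal/mol, from 37.3 kcal/mol to 36.2 kcal/mol.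

I look at each saddle point next. N5-C2 is the bond to ask about, with N5 bonded to the carbon that carries the changed group. Charges are IAO charges and bond orders are Wiberg bond orders in the IAO basis, at B3LYP-D3(BJ)/def2-SVP. For the two ends of that breaking bond, the two members are about the same in the charge on N5 and the charge on C2, all at the transition state.

Where on the path does each saddle point stand? The transition state is central in both members.

On to the end of each path. The reaction energy in electronic energy between the minima at the two ends of the path at ωB97M-V/def2-TZVP//B3LYP-D3(BJ)/def2-SVP in the gas phase for the ethyl member, -5.3 kcal/mol, is higher than that for the cyanomethyl member, -8.1 kcal/mol.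

One check remains, the barriers on the level used for the geometries. I note a 35.0 kcal/mol barrier in electronic energy above the minimum at the reactant end of the path at B3LYP-D3(BJ)/def2-SVP in the gas phase for the ethyl member. Beside it stands a 33.9 kcal/mol barrier in electronic energy above the minimum at the reactant end of the path at B3LYP-D3(BJ)/def2-SVP in the gas phase for the cyanomethyl member.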